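Let us start with what has to be made and broken in `CC(=O)OCC[C:5]#[CH:8].C[S:7][OH:1]>>CC(=O)OCC/[CH:5]=[CH:8]/[S@:7](C)=[O:1]`: C5-H1 forms, C8-S7 forms, and O1-H1 breaks. As drawn, from left to right, this step is a syn addition of a sulfenic acid to an alkyne over five centres, giving the vinyl sulfoxide. On the left of the board we have the alkyne `[CH:8]#[C:5]CCOC(C)=O`, where C8 is the terminal carbon with its own hydrogen and C5 is the inner carbon, carrying the chain. Two methylene units lead from C5 to the oxygen of the ester group. The partner is `C[S:7][OH:1]`, in which S7 carries a methyl group and O1, and O1 carries H1. On the right, the former H1 stands on C5, S7 stands on C8, and S7 has kept its methyl group and O1, now drawn with a sulfur-oxygen double bond. So H1 has to pass from O1 to C5, and S7 has to bind C8. C5-C8, drawn triple on the left, is drawn double on the right. We carry our questions along the path and ask each one at the place where it comes up.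

Two conventions for what comes: energies are given in electronic energy at B3LYP-D3(BJ)/def2-SVP in the gas phase and a barrier is counted from the complex of the two partners, unless something else is named, and charges are IAO charges and bond orders are Wiberg bond orders in the IAO basis. The atoms to watch are H1, O1 and C5, and with them S7 and C8. 24% into the stretch of the path in which the bonds change, the electronic energy at B3LYP-D3(BJ)/def2-SVP in the gas phase stands at 13.5 kcal/mol above the complex of the two partners; C5-H1 is 1.80 Å long (bond order 0.11), C8-S7 is 2.56 Å long (0.18), O1-H1 is 1.01 Å long (0.75).

Where, on the passage of H1 from O1 to C5, does the transition state lie? The transition state comes at 47% of the stretch of the path in which the bonds change. For this passage of H1 the climb comes to a barrier of 17.7 kcal/mol at B3LYP-D3(BJ)/def2-SVP in the gas phase, in electronic energy, above the complex of the two partners. Beside it, for the same passage of H1, stands a barrier of 21.2 kcal/mol at ωB97M-V/def2-TZVP//B3LYP-D3(BJ)/def2-SVP in the gas phase, in electronic energy, above the complex of the two partners. How far have C5-H1, C8-S7 and O1-H1 come at that transition state? Judged by how far the bond changes have come at the transition state, 39% on average (under 40% early, over 60% late), the transition state is early; the per cent of the stretch says where it lies on the way, which is another measure.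

Do O1-H1 and C5-H1 change in one movement, or one after the other? Along the path O1-H1 and C5-H1 change together. And at the transition state, which of these two has come further? At the transition state, O1-H1 and C5-H1 are about equally far along. Where does each of the two reach half of its change? O1-H1 reaches half of its change at 50% of the stretch of the path in which the bonds change, and C5-H1 reaches half of its change at 50% of that stretch. Where does C8-S7 reach half of its change? C8-S7 reaches half of its change at 48% of that stretch. The path has a single stage.

Now we read the three bonds C5-H1, C8-S7 and O1-H1 once again, at a point on the far side of the transition state. 98% into the stretch of the path in which the bonds change, the electronic energy at B3LYP-D3(BJ)/def2-SVP in the gas phase stands at 9.6 kcal/mol below the complex of the two partners; C5-H1 is 1.10 Å long (bond order 0.86), C8-S7 is 1.89 Å long (0.82), O1-H1 is 1.86 Å long (0.06). From the point at 98% of that stretch the energy has 7.4 kcal/mol yet to fall to the minimum at the product end of the path. The step as a whole comes out with a -17.0 kcal/mol reaction energy at B3LYP-D3(BJ)/def2-SVP in the gas phase, in electronic energy, between the minima at the two ends of the path. Oxidised sulfur needs a larger basis than def2-SVP. With the geometries unchanged, a better level, ωB97M-V/def2-TZVP, gives this step a reaction energy of -24.5 kcal/mol.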